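`[c:2]1(ccc(c[cH:6]1)F)[C:5]([NH:4][c:3]1cccc2[nH]cc(c12)C1CCN(C)CC1)=[O:1]`

How high is the barrier to turning the amide group of this molecule about C5-N4? The answer starts from the drawing: `[c:2]1(ccc(c[cH:6]1)F)[C:5]([NH:4][c:3]1cccc2[nH]cc(c12)C1CCN(C)CC1)=[O:1]`. Both geometries and energies come from a neural network potential named OrbMol v2.

The frame is an indole whose ring nitrogen carries its hydrogen. On the pyrrole part, the carbon next to the ring fusion bears a piperidine ring, attached through the carbon opposite that ring's nitrogen, and the piperidine nitrogen carries a methyl group. Across the ring fusion, on the benzene part, C3 bears N4, which places the piperidine ring and the amide side by side on one edge of the indole. N4 carries H4 and joins C5. C5 carries O1 and joins C2, a carbon of a second benzene ring, which has C6 as a neighbour of C2 and fluorine on the carbon opposite C2. What happens here is a turn about the bond from carbon to nitrogen in an N-aryl amide.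

The turning axis is C5-N4. O1 and C2 sit on its carbon end, H4 and C3 on its nitrogen end, and the whole indole with its piperidine ring rides on C3. Start and end share one drawing, and the bonds stay as they are.

The drawing leaves several things open. Which of H4 and C3 lies on the side of O1 at each end of the motion? How far does the axis stretch at the transition state? Does N4 keep its shape on the way over? Does the indole stay still while the amide turns, and how does the fluorinated ring tilt? How much energy separates the three points?

The first question has a direct answer. C3 and H4 trade places: C3 is on the side of O1 at the start, H4 at the end. Dihedral angles follow that exchange step by step. The dihedral angle O1-C5-N4-H4 runs from about -160° at the start to 72° at the saddle point and to about 5° at the end. The dihedral angle O1-C5-N4-C3 moves from about -5° at the start to -59° in the transition structure and to about -165° at the end. At the transition state both groups on N4 lean toward O1, one on each face of the carbonyl plane.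

The axis comes next. C5-N4 stands at 1.44 Å in the transition structure, against 1.37 Å at the start and 1.37 Å at the end. The shape at the nitrogen end is read from its angles. The total of the bond angles around N4 is 356° at the start, about 340° at the saddle and 359° at the end. Only one of the two ways over the top was calculated. The group joined through C3-N4 turns as well.

The carbon end of the axis gives three further readings. C5-O1 moves from 1.21 Å at the start to 1.20 Å at the transition state and to 1.22 Å at the end. At the start C5-C2 is 1.50 Å, at the transition state 1.49 Å, at the end 1.50 Å. The tilt about C5-C2, counted from flat, moves from about 20° through about 5° at the transition state to about 30°.

The energies finish the answer. The scale is gas-phase electronic energy, from the starting form. Turning about C5-N4 meets a barrier of 13.0 kcal/mol. A single starting conformer stands behind the barrier. The end minus the start is 0.7 kcal/mol, too little to call one the lower. The potential approximates ωB97M-V/def2-TZVPD.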